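How high is the barrier of this radical ring closure, and where does the step finish in energy?

The step, with labels on the reacting atoms, is `Cc1cccnc1-c1cnc2nc(-c3c(F)ccc(N(C[CH:7]=[CH2:6])C(=O)c4oc(CO)nc4C)[c:3]3)nn2c1>>Cc1cccnc1-c1cnc2nc(-c3c(F)ccc4[c:3]3[C@@H:7]([CH2:6])CN4C(=O)c3oc(CO)nc3C)nn2c1`. The step is an attack of an aryl radical on an allyl group that closes a five-membered ring.

The answer begins with the drawn structures. In the reactant, C3 is the radical carbon of the fluorinated benzene ring and carries no hydrogen. Its two ring neighbours bear the amide nitrogen and the fused nitrogen heterocycle. That nitrogen also holds the allyl group and an acyl group from a substituted oxazole. C7 is the inner alkene carbon of the allyl group, with one hydrogen, and C6 is its methylene end.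

One bond forms, C7-C3, and none breaks. C6-C7 drops to a single bond. The product has a new ring fused to the benzene ring and its unpaired electron on C6.

How far apart are C7 and C3 in the transition state, and how does C6-C7 there compare with the same bond on either side of the step? The drawn double bond measures C6-C7 at 1.32 Å at the reactant end. The calculated saddle point has C7-C3 of length 2.41 Å at the transition state, alongside C6-C7 at 1.34 Å at the transition state. The single bonds of the new skeleton measure C7-C3 at 1.53 Å at the path's end and C6-C7 at 1.49 Å at the product end.

That leaves the energies. The source of energies and structures is OrbMol v2, a neural network potential. Here, counting starts at the starting minimum, in gas-phase electronic energy. The closure carries a 2.1 kcal/mol barrier. For the whole step, the computation gives a -36.3 kcal/mol reaction energy, between the two end minima. The path was followed from a single initial conformer. The potential was trained to match ωB97M-V in def2-TZVPD.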